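Question: what does "the barrier" mean for the rearrangement of `[CH2:3]=[CH:5][CH2:2][S:7][C:1](=[CH2:8])Oc1ccccc1` to `C=CCCC(=S)Oc1ccccc1`, and which numbers can be quoted for its one saddle point?

Answer. The bonds change within a ring of six reacting atoms, C1, S7, C2, C5, C3 and C8, and the transition state has the chair shape. The labelled reaction is `c1ccc(O[C:1]([S:7][CH2:2][CH:5]=[CH2:3])=[CH2:8])cc1>>c1ccc(O[C:1](=[S:7])[CH2:8][CH2:3][CH:5]=[CH2:2])cc1`. In the reactant, S7 links C1 to the allyl methylene C2, C1 also carries the phenoxy oxygen and a terminal methylene C8, and the allyl chain ends in the methylene C3. Going to the product, C8-C3 forms and S7-C2 breaks. C1-S7 rises to a double bond and C2-C5 rises to a double bond. C8-C1 drops to a single bond and C5-C3 drops to a single bond. The phenoxy group stays attached to C1 throughout, and the phenyl ring takes no part in the change of bonds.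

Two questions are open. From which minimum is the height of the saddle point counted? What does each level of theory give on the same geometries?

A convention comes before any number: energies are given in electronic energy at ωB97M-V/def2-TZVP//B3LYP-D3(BJ)/def2-SVP in the gas phase, unless something else is named, and a barrier is counted from the reactant at its lowest located minimum. Under that convention the calculation gives a barrier of 24.1 kcal/mol in electronic energy above the reactant at its lowest located minimum at ωB97M-V/def2-TZVP//B3LYP-D3(BJ)/def2-SVP in the gas phase.

The starting point of the count comes next. There is one reactant molecule, and the path from the saddle point ends in a minimum of its own on the reactant side. Counted from there, the step has a barrier of 24.1 kcal/mol in electronic energy above the minimum at the reactant end of the path at ωB97M-V/def2-TZVP//B3LYP-D3(BJ)/def2-SVP in the gas phase.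

Now the level of theory, with the structures kept as they are. Side by side, on the geometries optimised at B3LYP-D3(BJ)/def2-SVP, the saddle point's and those of the minima on both sides, the barrier in electronic energy above the reactant at its lowest located minimum in the gas phase comes to 17.8 kcal/mol at B3LYP-D3(BJ)/def2-SVP, 16.9 kcal/mol at B3LYP-D3(BJ)/6-31G(d), 22.7 kcal/mol at M06-2X/def2-TZVP, 20.0 kcal/mol at PBE0-D3(BJ)/def2-TZVP and 24.1 kcal/mol at ωB97M-V/def2-TZVP. Each shift is counted against the level of the geometries. Set against B3LYP-D3(BJ)/def2-SVP, B3LYP-D3(BJ)/6-31G(d)//B3LYP-D3(BJ)/def2-SVP moves the barrier, counted from the reactant at its lowest located minimum, by 0.9 kcal/mol, which counts as about the same, both in electronic energy in the gas phase. Set against B3LYP-D3(BJ)/def2-SVP, PBE0-D3(BJ)/def2-TZVP//B3LYP-D3(BJ)/def2-SVP raises the barrier, counted from the reactant at its lowest located minimum, by 2.2 kcal/mol, both in electronic energy in the gas phase. Set against B3LYP-D3(BJ)/def2-SVP, M06-2X/def2-TZVP//B3LYP-D3(BJ)/def2-SVP raises the barrier, counted from the reactant at its lowest located minimum, by 4.9 kcal/mol, both in electronic energy in the gas phase.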